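Start with the groups that sit on the reacting atoms in `CC(=O)[N-:2]/[N+:6](C)=[N:8]/C.CC(=O)O[CH:1]=[CH2:7]>>CC(=O)O[C@H:1]1[N:8](C)[N:6](C)[N:2](C(C)=O)[CH2:7]1`. The step drawn here, read from left to right, is a 1,3-dipolar cycloaddition of an azimine to an alkene.

The azimine `C/[N:8]=[N+:6](\C)[N-:2]C(C)=O` is an open chain of three nitrogens, N2, N6 and N8. The end atom N2 carries an acetyl group and the formal negative charge. The middle atom N6 carries a methyl group and the formal positive charge. The other end atom, N8, carries a methyl group and is drawn with a double bond to N6. The alkene `[CH2:7]=[CH:1]OC(C)=O` is vinyl acetate. Its C1 carries one hydrogen and the acetoxy group, attached through the ester oxygen, and is drawn with a double bond to C7. C7 is a plain methylene end with two hydrogens and no other group.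

Each molecule therefore brings two ends to the reaction, and the labels say which end meets which. N8, the methyl-bearing end of the chain, pairs with C1, the carbon with the acetoxy group. N2, the acetyl-bearing end, pairs with C7, the methylene end. So two bonds form: N8-C1 is one new bond and N2-C7 is the other. N8-N6 drops to a single bond, and C1-C7 drops to a single bond.

The product `CC(=O)O[C@@H:1]1[CH2:7][N:2](C(C)=O)[N:6](C)[N:8]1C` is a five-membered ring of three nitrogens in a row and two carbons, with single bonds all round and no formal charges. C1 now bears N8, C7, the acetoxy group and its hydrogen, and is a stereocentre, drawn with one configuration. N2 now bears C7, N6 and the acetyl group.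

Geometries from B3LYP-D3(BJ)/def2-SVP; on them electronic energies in the gas phase, barriers from the separated molecules. From M06-2X/def2-TZVP to ωB97M-V/def2-TZVP this step's barrier goes from 11.0 kcal/mol to 10.1 kcal/mol: by -0.9 kcal/mol. The 154 steps of its class computed alike show -0.6 kcal/mol in the median for that change, eight of ten between -1.4 kcal/mol and +0.2 kcal/mol: this step lies inside that span. Add the class's median to a barrier at M06-2X/def2-TZVP: in eight of ten or more of these steps the sum lay within 0.8 kcal/mol of the barrier at ωB97M-V/def2-TZVP; on a next step of the class allow for as much. For this step too the sum came within the allowance: 10.4 kcal/mol, 0.3 kcal/mol from its barrier at ωB97M-V/def2-TZVP.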